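Notes on one step, for later. The forecaster saw the structures, the bonds that change, the level and the medium, and it saw no number from the calculation.

The step as drawn: `C[Si](C)(C)O[CH2:4][C:7](=[O:8])[N-:1][Br:3]>>C[Si](C)(C)O[CH2:4][N:1]=[C:7]=[O:8].[Br-:3]`. As drawn, from left to right, this step is a Hofmann rearrangement of an N-haloamide anion to an isocyanate and a halide ion.

Reading the left side: N1 carries Br3 and the formal negative charge, and N1 is bonded to the carbonyl carbon C7. C7 also holds O8 and the methylene carbon C4, and C4 bears the silyloxy group. On the right side C4 is bonded to N1, N1 and O8 both stand on C7 in the cumulated isocyanate, and bromide is free. So C4-N1 forms, C4-C7 breaks, N1-Br3 breaks, and C7-N1 rises to a double bond.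

Now the forecast. The forecaster reasoned that C4 would slide from C7 onto N1 in one concerted shift while bromide left. It argued that an oxygen lone pair of the silyloxy group would stabilise C4 while C4 bridged two centres with partial positive charge. It reasoned that this group should migrate more readily than a plain alkyl chain. Bromide as a good leaving group should ease the barrier too, and the polar continuum should help by stabilising its departing charge. The forecaster concluded that these arguments would give one definite barrier height.

For the saddle point, the forecaster pictured C4 bridging C7 and N1 in a roughly symmetric way. C4-C7 should be stretched past a normal single bond yet remain unbroken. C4-N1 should be partly formed, at a distance somewhat longer than the breaking bond. The forecaster concluded that the saddle point would be neither clearly early nor clearly late, and that it would be central.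

How high is the climb? Energies are given in electronic energy at B3LYP-D3(BJ)/def2-TZVP//B3LYP-D3(BJ)/ma-def2-SVP (with p functions on hydrogen) in a conductor-like polarizable continuum model of water, unless something else is named, and a barrier is counted from the minimum at the reactant end of the path; the geometries were optimised in that medium too. For this step the calculation arrives at an 11.6 kcal/mol barrier in electronic energy above the minimum at the reactant end of the path at B3LYP-D3(BJ)/def2-TZVP//B3LYP-D3(BJ)/ma-def2-SVP (with p functions on hydrogen) in a conductor-like polarizable continuum model of water. The blind forecast of 23.0 kcal/mol for the barrier in electronic energy above the minimum at the reactant end of the path at B3LYP-D3(BJ)/def2-TZVP//B3LYP-D3(BJ)/ma-def2-SVP (with p functions on hydrogen) in a conductor-like polarizable continuum model of water was 11.4 kcal/mol too high. Over the whole step there is a reaction energy of -45.3 kcal/mol in electronic energy between the minima at the two ends of the path at B3LYP-D3(BJ)/def2-TZVP//B3LYP-D3(BJ)/ma-def2-SVP (with p functions on hydrogen) in a conductor-like polarizable continuum model of water.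

What does the saddle point look like? The optimised structure has a single imaginary frequency of 449i cm-1, and the path has a single stage.

Take the bond that C4 gives up. The path starts with C4-C7 measuring 1.55 Å at the reactant end of the path and reaches C4-C7 measuring 1.76 Å at the transition state. The forecast of 1.90 Å for C4-C7 was 0.14 Å too long, which counts as a hit.

Then the new bond to N1. The path ends with C4-N1 measuring 1.45 Å at the product end of the path, and the saddle structure has C4-N1 measuring 2.19 Å at the transition state. The forecast of 2.05 Å for C4-N1 was 0.14 Å too short, which counts as a hit.

The bromine end comes next, with N1-Br3 measuring 1.96 Å at the reactant end of the path and N1-Br3 measuring 2.53 Å at the transition state.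

Bond orders are Wiberg bond orders in the IAO basis and charges are IAO charges, at B3LYP-D3(BJ)/ma-def2-SVP (with p functions on hydrogen). The leaving atom carries a charge of -0.11 e on Br3 at the reactant end of the path and a charge of -0.68 e on Br3 at the transition state. Its neighbour carries a charge of -0.58 e on N1 at the reactant end of the path and a charge of -0.39 e on N1 at the transition state. The carbonyl carbon has a charge of 0.37 e on C7 at the reactant end of the path and a charge of 0.39 e on C7 at the transition state.

Now the bonding at the saddle point itself. The three bonds that form or break show C4-N1 with a bond order of 0.19, C4-C7 with a bond order of 0.56 and N1-Br3 with a bond order of 0.34. Around the carbonyl carbon the computed structure has C7-N1 with a bond order of 1.78 and C7-O8 with a bond order of 1.56.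

On the sequence, along the path C4-C7 changes before C4-N1, and along the path C4-N1 lags behind N1-Br3.

How far has each bond come? C4-N1 stands at 18% of its change in bond order at the transition state, while C4-C7 stands at 39% of its change in bond order and N1-Br3 stands at 63% of its change in bond order. The three forming and breaking bonds have made 40% of their change in bond order on average. The blind forecast that the transition state would be central does not hold: the saddle point is early.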